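Start with the bonds, by their labels, in `c1coc([C:4](/[CH:9]=[CH:5]/CCC[CH:8]=[CH2:7])=[CH2:1])c1>>c1coc([C:4]2=[CH:9][C@@H:5]3CCC[C@H:8]3[CH2:7][CH2:1]2)c1`: you have to make C5-C8 and C1-C7. As drawn, from left to right, this step is an intramolecular Diels-Alder reaction.

Now, what about the bonds already there? Read along the left-hand molecule with me. C1 is a terminal methylene carbon, double-bonded to C4. C4 is joined by a single bond to C9, and C9 is double-bonded to C5. So C1, C4, C9 and C5 make up a conjugated chain of four carbons: that is your diene, with C1 and C5 as its ends and C4 and C9 as its inner atoms. And where is its partner? In the same molecule: C8 is double-bonded to the terminal methylene carbon C7, and a chain of three methylene groups links C8 back to C5.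

Which atoms pair up? C1, the methylene end of the diene, meets C7, the methylene end of the alkene. C5 and C8, the two carbons that carry the chain, meet each other.

What must the old bonds do? C4-C1 drops to a single bond, C5-C9 drops to a single bond, and C8-C7 drops to a single bond, while C9-C4 rises to a double bond. Does anything break outright? Nothing does; the old bonds change only in order. So three double bonds among these atoms go in and one comes out.

What do you get on the right? Walk round C1, C4, C9, C5, C8, C7 and back to C1: that is a six-membered ring. The three methylene groups, with C5 and C8, close a five-membered ring, and the two rings share the new C5-C8 bond.

What sits on the reacting atoms? C4 carries a furan ring, joined through the ring carbon next to the oxygen, and that ring stays on C4 on both sides of the arrow. C9 carries one hydrogen and stands next to C4. C5 and C8 each carry one hydrogen and one end of the methylene chain, and both are drawn as stereocentres in the product. C1 and C7 carry hydrogens alone.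

A bond's progress is the share made of its change in Wiberg bond order from end to end of the path; the energies, electronic, in the gas phase, at B3LYP-D3(BJ)/def2-SVP, count from the minimum at the reactant end of the path. 18.0 kcal/mol up to the saddle point, -38.9 kcal/mol from end to end of the path. The saddle point in numbers: C5-C8 2.28 Å (bond order 0.30) and C1-C7 2.22 Å (bond order 0.39). At the saddle point the two forming bonds have come 35% of their way on the mean; its class, 166 steps computed alike, has a median of 35%, with eight of ten from 33% to 38%: this step lies inside that span. Cut in two at their median reaction energy, -36.3 kcal/mol, these steps part so: the more downhill half has its saddle points at a median of 34%, the other half at 37%: in this class the bonds have come less far at the saddle points of the more downhill steps; this step is of the more downhill half. Its class beside two others computed alike, in the order of their median reaction energies; each gives that median and the median of how far the bonds have come at the saddle points: this step's own class, 166 steps: -36.3 kcal/mol, 35%; 45 steps of the kind a 1,3-dipolar cycloaddition of an azimine to an alkene: -26.9 kcal/mol, 39%; 32 steps of the kind a [2+2] cycloreversion of a cyclobutanone to a ketene and an alkene: +22.7 kcal/mol, 52%. Eight of ten or more of the steps of this step's class keep within 3 points of its median; allow for as much on a next step of the class; less far the more downhill that next step is.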